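`FC(F)(F)C(F)(F)[C:7]([CH2:5][O:2][CH:3]=[CH2:6])=[CH2:8]`

A: The perfluoroethyl group sits on C7, the internal carbon of the allyl part. C7 has two neighbours among the reacting atoms: the methylene C5, which carries the ether oxygen O2, and the terminal methylene C8, joined to C7 by a double bond. O2 in turn carries the vinyl unit, C3 with its methylene end C6. The whole molecule is `FC(F)(F)C(F)(F)[C:7]([CH2:5][O:2][CH:3]=[CH2:6])=[CH2:8]`.

B: What has to happen to it?

A: C6-C8 forms and O2-C5 breaks. C3-O2 rises to a double bond, and C5-C7 rises to a double bond. C6-C3 drops to a single bond, and C7-C8 drops to a single bond. Written out, the step is `FC(F)(F)C(F)(F)[C:7]([CH2:5][O:2][CH:3]=[CH2:6])=[CH2:8]>>FC(F)(F)C(F)(F)[C:7](=[CH2:5])[CH2:8][CH2:6][CH:3]=[O:2]`.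

B: Then where is the fork, with one list of bonds for both paths?

A: In the shape of the transition state. The reacting atoms O2, C3, C6, C8, C7 and C5 form a ring of six atoms, and that ring is a chair on one path and a boat on the other.

B: What would one expect from the structures alone?

A: The forecaster reasoned that the chair would keep the two partial bonds staggered. It reasoned that the boat would eclipse them and bring the flagpole positions into each other's space. The forecaster thought that the group on C7 would project outward in both shapes and act almost identically on both paths. The forecaster expected that the chair path would have the lower barrier, and that the group would widen the gap slightly.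

B: Energies are given in electronic energy at ωB97M-V/def2-TZVP//B3LYP-D3(BJ)/def2-SVP in the gas phase, unless something else is named, and a barrier is counted from the reactant at its lowest located minimum. For the order of the two barriers, the blind forecast that the chair path would have the lower barrier holds: the barrier in electronic energy above the reactant at its lowest located minimum at ωB97M-V/def2-TZVP//B3LYP-D3(BJ)/def2-SVP in the gas phase on the chair path, 31.0 kcal/mol, is lower than that on the boat path, 36.1 kcal/mol. The blind forecast of 4.0 kcal/mol for the gap by which the chair path would lie below the other, both barriers taken in electronic energy above the reactant at its lowest located minimum at ωB97M-V/def2-TZVP//B3LYP-D3(BJ)/def2-SVP in the gas phase, came out 1.1 kcal/mol too small, which counts as a hit.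

A: Side by side, the barrier in electronic energy above the reactant at its lowest located minimum at ωB97M-V/def2-TZVP//B3LYP-D3(BJ)/def2-SVP in the gas phase of the boat path lies 5.1 kcal/mol above that of the chair path. The chair path is favoured over the boat path, of the paths computed.

B: How do the two transition states compare in geometry? The bond orders are of Wiberg's kind, in the IAO basis, at B3LYP-D3(BJ)/def2-SVP.

A: The chair saddle point shows lengths of 2.26 Å for C6-C8 and 1.84 Å for O2-C5 at the chair transition state. The boat saddle point has lengths of 2.32 Å for C6-C8 and 1.87 Å for O2-C5 at the boat transition state.

B: Which distance tells them apart?

A: C6-C8 at the boat transition state, 2.32 Å, is longer than that bond at the chair transition state, 2.26 Å.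

B: And the remaining measures of the reacting ring?

A: The two paths are about the same in the O2-C5 distance, the share of its change in bond order that C6-C8 has made and the share of its change in bond order that O2-C5 has made, all at the transition state. The transition state is central in both paths.

B: Both paths end at `C=C(CCC=O)C(F)(F)C(F)(F)F`. What does the calculation give for the reaction energy?

A: The reaction energy in electronic energy between the separate, relaxed molecules of the two sides at ωB97M-V/def2-TZVP//B3LYP-D3(BJ)/def2-SVP in the gas phase on the chair path, -18.6 kcal/mol, and that on the boat path, -18.6 kcal/mol, are about the same.

B: And the barriers at the level of the geometries?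

A: The barrier in electronic energy above the reactant at its lowest located minimum at B3LYP-D3(BJ)/def2-SVP in the gas phase on the boat path, 31.1 kcal/mol, is higher than that on the chair path, 26.9 kcal/mol.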